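Study notes on one methyl shift. The forecaster saw the structures, the bonds that change, the level and the medium, and it saw no number of the calculation: no energy, no length, no bond order.

The step as drawn: `CC(C)[N:3]([CH:6]=[O:4])[CH3:1]>>CC(C)/[N:3]=[CH:6]/[O:4][CH3:1]`. On the left, N3 carries three groups: the isopropyl group, the methyl carbon C1 and the formyl carbon C6, and C6 has a double bond to O4. On the right, C1 is bonded to O4, N3 still carries the isopropyl group, and C6 stands between N3 and O4. The methyl group has moved from nitrogen to oxygen, across the unit made of N3, C6 and O4. N3-C1 breaks and C1-O4 forms. N3-C6 rises to a double bond and C6-O4 drops to a single bond. The isopropyl group is the same on both sides. At the transition state the reacting atoms C1, N3, C6 and O4 form a ring of four atoms.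

The forecaster pictured the methyl group passing from one end of that unit to the other, with C1 partly bonded to N3 and O4 at once. It reasoned that a methyl group would be the worst possible migrant for such a shift. It thought the methyl would have no pi system or lone pair to support the bridging arrangement. The forecaster reasoned that the methyl could not invert within the four-membered ring. The isopropyl group was thought to give no help. The forecaster expected a very difficult shift and named a figure for the barrier. For the saddle point it expected both partial bonds to be strongly stretched. It reasoned that the transition state would sit somewhat past the midpoint. The forming C1-O4 should be a little shorter there than the breaking N3-C1.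

Now the calculation, energy to start with. The level is ωB97M-V/def2-TZVP//B3LYP-D3(BJ)/def2-SVP in the gas phase and the energies are given in electronic energy, unless something else is named; a barrier is counted from the minimum at the reactant end of the path. Next, the climb from the amide: with the saddle point and the minima on both sides kept as optimised at B3LYP-D3(BJ)/def2-SVP, the barrier in electronic energy above the minimum at the reactant end of the path in the gas phase comes to 73.9 kcal/mol at B3LYP-D3(BJ)/def2-SVP, 79.0 kcal/mol at M06-2X/def2-TZVP and 75.3 kcal/mol at ωB97M-V/def2-TZVP. The blind forecast of 70.0 kcal/mol for the barrier in electronic energy above the minimum at the reactant end of the path at ωB97M-V/def2-TZVP//B3LYP-D3(BJ)/def2-SVP in the gas phase came out 5.3 kcal/mol too low. The far end of the path comes with a 16.3 kcal/mol reaction energy in electronic energy between the minima at the two ends of the path at ωB97M-V/def2-TZVP//B3LYP-D3(BJ)/def2-SVP in the gas phase. As for the course of the path, the path runs in one stage.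

On to the saddle point, which has a single imaginary frequency of 638i cm-1. Which motions carry that mode? C1-O4 makes up 65% of the stretching of the two forming and breaking bonds in the imaginary mode, and N3-C1 makes up 35% of the stretching of the two forming and breaking bonds in the imaginary mode.

Lengths next, the bond to nitrogen to begin with. The amide side has N3-C1 measuring 1.45 Å at the reactant end of the path. The optimised saddle point has N3-C1 measuring 2.18 Å at the transition state; the forecast of 2.10 Å for N3-C1 came out 0.08 Å too short, which counts as a hit. Now the bond to oxygen, which ends as C1-O4 measuring 1.42 Å at the product end of the path. In the saddle point the calculation has C1-O4 measuring 2.08 Å at the transition state; the forecast of 2.02 Å for C1-O4 came out 0.06 Å too short, which counts as a hit.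

Then the electronic side of the same structure. Charges are IAO charges and bond orders are Wiberg bond orders in the IAO basis, at B3LYP-D3(BJ)/def2-SVP. The two bonds to the methyl carbon show a C1-O4 bond order of 0.41 at the transition state and an N3-C1 bond order of 0.42. The two bonds to C6 show an N3-C6 bond order of 1.58 and a C6-O4 bond order of 1.40. For the charges, each atom gets its two points side by side. C1 carries a charge of -0.29 e on C1 at the reactant end of the path and a charge of -0.22 e on C1 at the transition state. N3 carries a charge of -0.18 e on N3 at the reactant end of the path and a charge of -0.33 e on N3 at the transition state. O4 carries a charge of -0.47 e on O4 at the reactant end of the path and a charge of -0.45 e on O4 at the transition state.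

Last question: where on the path does this saddle point stand? C1-O4 has covered 43% of the way to its product bond order, and N3-C1 has covered 58% of the way to its product bond order. Over both bonds, the two forming and breaking bonds have made 50% of their change in bond order on average. The blind forecast that the transition state would be late does not hold: this is a central transition state.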